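`C[N-:9][N+:5]#[C:1]c1ccc(F)cc1.C[C:2]#[CH:3]`

Five atoms make up the ring in which the bonds of this step change: C1, N5 and N9 of `C[N-:9][N+:5]#[C:1]c1ccc(F)cc1`, and C2 and C3 of `C[C:2]#[CH:3]`. As drawn, C1 carries the fluorophenyl group and is triply bonded to N5, which bears a formal positive charge. N9 carries a methyl group and the formal negative charge. In the alkyne, C2 holds the methyl group and C3 the hydrogen. Two bonds form, C1-C2 and N9-C3, and they close the five-membered ring of `C[n:9]1[n:5][c:1](-c2ccc(F)cc2)[c:2](C)[cH:3]1`, in which the methyl group on C2 stands next to the carbon bearing the aryl group.

The structures leave several things open. How high is the saddle point of this ring closure? From which starting point is that height counted? How does the answer depend on the level at which the energy of the same geometries is evaluated?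

A convention comes before any number: barriers are counted from the separated molecules; unless something else is named they are given in electronic energy, in the gas phase, at ωB97M-V/def2-TZVP//B3LYP-D3(BJ)/def2-SVP. On that footing the calculation finds a 9.2 kcal/mol barrier in electronic energy above the separated molecules at ωB97M-V/def2-TZVP//B3LYP-D3(BJ)/def2-SVP in the gas phase.

Is there a second starting point for two molecules that meet? The same saddle point also shows a 14.0 kcal/mol barrier in electronic energy above the complex of the two partners at ωB97M-V/def2-TZVP//B3LYP-D3(BJ)/def2-SVP in the gas phase. Both figures describe one structure, and any quotation of the barrier has to name its reference. How far apart do the two zeros lie? In the optimised structures, counted from the complex of the two partners the barrier in electronic energy at B3LYP-D3(BJ)/def2-SVP in the gas phase is 6.4 kcal/mol higher than counted from the separated molecules. The depth of the complex is no sharp number here: in a double-zeta basis close partners borrow each other's basis functions, and that lowers both the complex and the transition state by a few kcal/mol against the separated molecules.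

There remains the level of theory. What does each method give for the same structures? The comparison is made side by side: with the saddle point and the minima on both sides kept as optimised at B3LYP-D3(BJ)/def2-SVP, the barrier in electronic energy above the separated molecules in the gas phase comes to 5.8 kcal/mol at B3LYP-D3(BJ)/def2-SVP, 9.1 kcal/mol at M06-2X/6-311+G(d,p), 9.3 kcal/mol at ωB97X-D/6-311+G(d,p), 10.8 kcal/mol at ωB97X-D/def2-TZVP and 9.2 kcal/mol at ωB97M-V/def2-TZVP. The differences can also be quoted one at a time. To begin, set against B3LYP-D3(BJ)/def2-SVP, M06-2X/6-311+G(d,p)//B3LYP-D3(BJ)/def2-SVP raises the barrier, counted from the separated molecules, by 3.3 kcal/mol, both in electronic energy in the gas phase. Next, set against B3LYP-D3(BJ)/def2-SVP, ωB97X-D/6-311+G(d,p)//B3LYP-D3(BJ)/def2-SVP raises the barrier, counted from the separated molecules, by 3.5 kcal/mol, both in electronic energy in the gas phase. Finally, set against B3LYP-D3(BJ)/def2-SVP, ωB97X-D/def2-TZVP//B3LYP-D3(BJ)/def2-SVP raises the barrier, counted from the separated molecules, by 5.0 kcal/mol, both in electronic energy in the gas phase.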